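Question: in the reaction `C=C[CH2:7][CH2:2][N+:6](C)(C)[O-:5]>>C=C[CH:7]=[CH2:2].C[N:6](C)[OH:5]`, which bonds change, and how high is the barrier of this step?

The bonds to make and break are these: H7-O5 forms, H7-C7 breaks, C2-N6 breaks, and C7-C2 rises to a double bond. Two bonds break and one forms, and the fourth is a carbon-carbon bond that stays in place and changes its order.

The reactant `C=C[CH2:7][CH2:2][N+:6](C)(C)[O-:5]` is a chain of four carbons with an amine oxide group at one end and a vinyl group at the other. C2 is the methylene carbon bonded to N6. C7 is the next carbon along the chain, and it carries H7 and the vinyl group. N6 has four substituents, namely C2, two methyl groups and O5, and it bears a formal positive charge, while O5 bears a formal negative charge. The atom that receives H7 is O5 of the same molecule, so no second reagent enters the equation. Walking along the drawn bonds from O5 to H7 passes N6, C2 and C7.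

The bookkeeping at the carbons is simple. C7 parts with H7 and C2 parts with N6, and each of these two carbons then has one bond to spare, which becomes the second bond between them. The carbon part leaves as the diene `C=C[CH:7]=[CH2:2]`, in which the new double bond stands next to the vinyl group. The nitrogen part leaves as `C[N:6](C)[OH:5]`, where N6 still holds its two methyl groups and O5, and O5 now holds the former H7. Neither product bears a formal charge, and one molecule has become two.

Energies are electronic, at B3LYP-D3(BJ)/def2-SVP; the barrier is counted from the minimum at the reactant end of the path; each number in a solvent rests on single points at the gas-phase geometries and is set against the gas phase; 0.5 kcal/mol or less counts as about the same. For this elimination the calculation finds a barrier of 14.4 kcal/mol in the gas phase. The saddle point in question connects `C=C[CH2:7][CH2:2][N+:6](C)(C)[O-:5]` with `C=C[CH:7]=[CH2:2]` and `C[N:6](C)[OH:5]`. In the conductor-like model acetonitrile raises the barrier by 4.1 kcal/mol and toluene raises it by 2.3 kcal/mol. In SMD acetonitrile raises the barrier by 2.5 kcal/mol and toluene raises it by 1.1 kcal/mol. For acetonitrile SMD leaves the barrier 1.6 kcal/mol below the conductor-like model's, the larger of the two gaps between the models. By charge is meant the IAO charge. The named atoms are C7 and C2 of the carbon chain, N6 and O5 of the amine oxide group, and the hydrogen H7 on C7, and at them H7-O5 forms, H7-C7 and C2-N6 break, and C7-C2 rises to a double bond. At the transition state the named atoms bear 0.16 e less charge, signs aside, than at the reactant end of the path. Of every 100 steps computed alike whose named atoms bear over 0.10 e less charge, signs aside, at the transition state, acetonitrile in the conductor-like model lowers the barrier in 31, leaves it about the same in 38 and raises it in 31: this step is one of the 31 with the higher barrier; in SMD acetonitrile raises this step's barrier. For steps of this kind the more reliable ωB97M-V/def2-TZVP puts the gas-phase barrier about 9 kcal/mol higher than B3LYP-D3(BJ)/def2-SVP does, which would make it about 23 kcal/mol for this step.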